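The forecaster thought of a four-center insertion on seeing `C[C:1](NN)=[CH2:5].C[N:2](C)[CH3:7]>>C[C:1](NN)([CH2:5][CH3:7])[N:2](C)C`. I read the drawing before anything else. N2 carries three methyl groups, and C7 is one of them. C1 bears a methyl group and a hydrazinyl group. C1 is double-bonded to the methylene end C5. C7-C5 forms. N2-C1 forms. C7-N2 breaks. C1-C5 drops to a single bond. So two bonds form and one breaks. The product has four groups on C1: the methyl group, the hydrazinyl group, the dimethylamino group and a new ethyl group. At the transition state the reacting atoms form a ring of four atoms: C7, N2, C1 and C5.

I go through the forecaster's reasoning step by step. The forecaster expected the methyl to stand midway in its transfer. It expected C7-C5 to be a little longer than N2-C1 at the saddle point. It reasoned that carbon bonding to a bridging methyl would be looser. It reasoned that the hydrazinyl group would assist the attack of N2 on C1. It argued that the dimethylamino fragment would ease that approach too. The forecaster judged that both new bonds would have come about midway. The transition state should sit near the center of the path. The forecaster reasoned that the methyl could not bond well to both N2 and C5 at once. It concluded that the climb would be hard.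

Now I turn to the calculation, and I name the two molecules. Partner A is `C[N:2](C)[CH3:7]`, which bears N2 and C7, and partner B is `[CH2:5]=[C:1](C)NN`, which bears C1 and C5. I begin with their frontier orbitals. Partner A offers the HOMO of partner A at -5.7 eV at B3LYP-D3(BJ)/def2-SVP and the LUMO of partner A at 1.4 eV at B3LYP-D3(BJ)/def2-SVP. Partner B offers the HOMO of partner B at -5.5 eV at B3LYP-D3(BJ)/def2-SVP and the LUMO of partner B at 1.1 eV at B3LYP-D3(BJ)/def2-SVP. The gap from the HOMO of partner A to the LUMO of partner B at B3LYP-D3(BJ)/def2-SVP, 6.8 eV, and the gap from the HOMO of partner B to the LUMO of partner A at B3LYP-D3(BJ)/def2-SVP, 6.9 eV, are about the same.

Next I go to the geometry, one bond at a time. For C7-C5 the path holds a C7-C5 distance of 1.53 Å at the product end of the path and a C7-C5 distance of 2.46 Å at the transition state. The forecast of 2.15 Å for C7-C5 came out 0.31 Å too short. I move on to the other new bond. The optimised structure has an N2-C1 distance of 1.59 Å. The forecast of 2.05 Å for N2-C1 came out 0.46 Å too long. That leaves the bond that breaks. C7-N2 runs from a C7-N2 distance of 1.45 Å at the reactant end of the path to a C7-N2 distance of 1.95 Å at the transition state. I set the two nitrogen bonds side by side: N2-C1 at the transition state, 1.59 Å, is shorter than C7-N2, 1.95 Å.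

How far has each bond come? Charges are IAO charges and bond orders are Wiberg bond orders in the IAO basis, at B3LYP-D3(BJ)/def2-SVP. The saddle point shows a C7-C5 bond order of 0.43 at the transition state, an N2-C1 bond order of 0.78 and a C7-N2 bond order of 0.51. The old double bond stands at a C1-C5 bond order of 1.07. I turn these into progress. For the first new bond, C7-C5 has covered 42% of the way to its product bond order. For the second, N2-C1 has covered 83% of the way to its product bond order. So N2-C1 has come further than the forecaster guessed when it put both new bonds about midway. For the bond that breaks, C7-N2 has covered 50% of the way to its product bond order. I put the three on one scale: on average the three forming and breaking bonds stand at 58% of their change in bond order. The blind forecast that the transition state would be central holds: the saddle point is central.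

I compare the bonds within that structure. At the transition state, N2-C1 is further along than C7-C5, and N2-C1 is further along than C7-N2 at the transition state. I follow the whole path now. Along the path C7-C5 lags behind N2-C1, and along the path N2-C1 changes before C7-N2. Along the path the bonds change in one stage.

What moves across the saddle point? It carries a single imaginary frequency of 607i cm-1. C7-N2 makes up 72% of the stretching of the three forming and breaking bonds in the imaginary mode. I note the two new bonds as well: C7-C5 makes up 15% of the stretching of the three forming and breaking bonds in the imaginary mode, and N2-C1 makes up 13% of the stretching of the three forming and breaking bonds in the imaginary mode.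

Where does the charge go? Partner A has given up 0.23 e of charge at the transition state, and partner B has taken up 0.23 e of charge at the transition state. I check the atoms one by one. On N2 I find a charge of -0.21 e on N2 at the reactant end of the path, then a charge of -0.09 e on N2 at the transition state. On C1 I find a charge of 0.12 e on C1 at the reactant end of the path, then a charge of 0.22 e on C1 at the transition state. On C5 I find a charge of -0.44 e on C5 at the reactant end of the path, then a charge of -0.57 e on C5 at the transition state.

The energy is the question I have left. What follows is electronic energy at ωB97M-V/def2-TZVP on geometries from B3LYP-D3(BJ)/def2-SVP in the gas phase wherever nothing else is named, with each barrier counted from the separated molecules. I split the climb into what each partner pays and what the pair gets back. The electronic distortion energy of partner B at B3LYP-D3(BJ)/def2-SVP in the gas phase, 47.7 kcal/mol, is smaller than that of partner A, 49.0 kcal/mol. I write the balance down in one line: the 49.0 kcal/mol of electronic energy to distort partner A, the 47.7 kcal/mol of electronic energy to distort partner B and the electronic interaction energy of -9.8 kcal/mol between them add up to the barrier of 86.9 kcal/mol in electronic energy above the separated molecules at B3LYP-D3(BJ)/def2-SVP in the gas phase. One figure remains, the barrier I commit to. The calculation gives an 89.8 kcal/mol barrier in electronic energy above the separated molecules at ωB97M-V/def2-TZVP//B3LYP-D3(BJ)/def2-SVP in the gas phase. The blind forecast of 62.0 kcal/mol for the barrier in electronic energy above the separated molecules at ωB97M-V/def2-TZVP//B3LYP-D3(BJ)/def2-SVP in the gas phase came out 27.8 kcal/mol too low.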